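`Fc1cc(F)cc([C:1]#[N+:6][S-:8])c1.CC(C)(C)[C:3]#[CH:5]>>CC(C)(C)[c:3]1[c:1](-c2cc(F)cc(F)c2)[n:6][s:8][cH:5]1`

`C[C:1]#[N+:6][S-:8].CC(C)(C)[C:3]#[CH:5]>>CC(C)(C)[c:3]1[c:1](C)[n:6][s:8][cH:5]1`

As drawn, from left to right, either reaction is a 1,3-dipolar cycloaddition of a nitrile sulfide to an alkyne.

The single change between the two structures is the group on C1: the 3,5-difluorophenyl member carries a 3,5-difluorophenyl ring there, and the methyl member carries a methyl group. In each member, the nitrile sulfide is the chain of C1, N6 and S8, with a triple bond between C1 and N6, a formal positive charge on N6 and a formal negative charge on S8. The alkyne is the same in both reactions: a terminal alkyne with a tert-butyl group on C3 and a hydrogen on C5.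

Two bonds form in each reaction, C1-C3 and S8-C5, and no bond breaks as drawn. C1-N6 and C3-C5, each a triple bond in its reactant, become ring bonds of the product.

The varied group stands directly on C1, an atom that gains a bond. In the 3,5-difluorophenyl member, one ring carbon is attached to C1, and the two fluorine atoms sit further off, on the two meta ring carbons. In the methyl member, the single carbon of the group is attached to C1.

Each product is an isothiazole, a five-membered ring with sulfur and nitrogen as neighbours. Read around the ring, the atoms run C1, N6, S8, C5, C3. C5 keeps its hydrogen, and the tert-butyl group on C3 stands beside the varied group on C1.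

The zero of both barriers is the separated molecules; one set of geometries, from B3LYP-D3(BJ)/def2-SVP, serves both levels; at 1.0 kcal/mol or less a gap counts as too close to call; electronic energy and the gas phase hold for every barrier here.

The 3,5-difluorophenyl member comes to a barrier of 21.9 kcal/mol at B3LYP/def2-SVP, the methyl member to one of 20.1 kcal/mol: the two lie 1.8 kcal/mol apart, and the methyl member has the lower barrier.

At B3LYP-D3(BJ)/def2-SVP, the 3,5-difluorophenyl member has a barrier of 11.9 kcal/mol and the methyl member one of 12.2 kcal/mol; with 0.3 kcal/mol between the two, the barriers are too close to call.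

The change from B3LYP/def2-SVP to B3LYP-D3(BJ)/def2-SVP moves the 3,5-difluorophenyl member's barrier by -10.0 kcal/mol and the methyl member's by -7.9 kcal/mol; taken as the methyl member's barrier less the 3,5-difluorophenyl member's, the gap is -1.8 kcal/mol at B3LYP/def2-SVP and +0.3 kcal/mol at B3LYP-D3(BJ)/def2-SVP, a move of 2.1 kcal/mol.

For the 312 pairs counted in this class, which 247 reactions make up, by size, the median move is 7.7 kcal/mol for a barrier and 0.3 kcal/mol for a gap, and eight gaps of ten move by 0.8 kcal/mol or less; the order that is called at B3LYP/def2-SVP, in 111 pairs, stands at B3LYP-D3(BJ)/def2-SVP in 79, is turned round in 5 and is too close to call in 27; this pair is one of those counted.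

As for a further pair of this class, the gap at B3LYP/def2-SVP carries over to B3LYP-D3(BJ)/def2-SVP as it is, within 0.8 kcal/mol in eight cases of ten; a barrier by itself moves by 7.7 kcal/mol in the median, at least twice as far as a gap (0.3 kcal/mol); none of these numbers says how accurate either level is.

Worked on this pair: a move of 2.1 kcal/mol, beyond the 0.8 kcal/mol that eight of ten keep; and the order that is called at B3LYP/def2-SVP cannot be called at B3LYP-D3(BJ)/def2-SVP.

How often such an estimate holds was counted on some computed cases of the class; for further cases it may hold less often.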